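`C=[C:4](N)[C:7]([OH:9])=[C:3](C)C`

Three atoms make up the ring in which the bonds change at the saddle point: C3, C4 and C7. The step is `C=[C:4](N)[C:7]([OH:9])=[C:3](C)C>>[H]/[O+:9]=[C-:7]\[C:3](C)(C)[C:4](=C)N`.

What do the drawn structures say about these atoms? In the reactant `C=[C:4](N)[C:7]([OH:9])=[C:3](C)C`, C7 carries the hydroxyl oxygen O9. It is joined to C4 by a single bond and to C3 by a double bond. C4 bears the amino group and a terminal methylene end, and C3 bears two methyl groups.

Which bonds must change? C7-C4 breaks. C4-C3 forms. The aminovinyl group thus moves from C7 to the neighbouring carbon C3. C7-C3 drops to a single bond, and C7-O9 rises to a double bond.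

What is left at C7? In the product `[H]/[O+:9]=[C-:7]\[C:3](C)(C)[C:4](=C)N`, C7 is drawn with a negative formal charge and O9 with a positive one. C7 keeps only two neighbours, O9 and C3. C3 now holds four carbon neighbours.

How high is the climb to the three-membered ring, and how does the number depend on the level at which it is evaluated? A convention is needed here: energies are given in electronic energy at B3LYP-D3(BJ)/def2-SVP in the gas phase, unless something else is named, and a barrier is counted from the minimum at the reactant end of the path. The saddle point and the minima on both sides of it were optimised at that level, and the other levels are single points on those geometries.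

What do the levels give for the barrier? According to the calculation, on the geometries optimised at B3LYP-D3(BJ)/def2-SVP, the saddle point's and those of the minima on both sides, the barrier in electronic energy above the minimum at the reactant end of the path in the gas phase comes to 74.2 kcal/mol at B3LYP/def2-SVP, 71.6 kcal/mol at M06-2X/def2-TZVP and 73.4 kcal/mol at B3LYP-D3(BJ)/def2-SVP.

What about the energy of the product side? At the geometry's own level the calculation gives a reaction energy of 51.8 kcal/mol in electronic energy between the minima at the two ends of the path at B3LYP-D3(BJ)/def2-SVP in the gas phase. The same functional taken alone gives a reaction energy of 53.2 kcal/mol in electronic energy between the minima at the two ends of the path at B3LYP/def2-SVP//B3LYP-D3(BJ)/def2-SVP in the gas phase. The other functional gives a reaction energy of 50.3 kcal/mol in electronic energy between the minima at the two ends of the path at M06-2X/def2-TZVP//B3LYP-D3(BJ)/def2-SVP in the gas phase.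

How does the barrier move against the geometry's own level? For the first of the single-point levels, going from B3LYP-D3(BJ)/def2-SVP to B3LYP/def2-SVP//B3LYP-D3(BJ)/def2-SVP, in electronic energy in the gas phase, moves the barrier, counted from the minimum at the reactant end of the path, by 0.8 kcal/mol, which counts as about the same. For the second, going from B3LYP-D3(BJ)/def2-SVP to M06-2X/def2-TZVP//B3LYP-D3(BJ)/def2-SVP, in electronic energy in the gas phase, lowers the barrier, counted from the minimum at the reactant end of the path, by 1.8 kcal/mol.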